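What sits on the reacting atoms? The step as drawn is `CC(=O)[O:1][C@:4]1(C)[N:5]=[N:3]1>>CC(=O)[O:1][C:4]C.[N:5]#[N:3]`.

The step drawn here, read from left to right, is a loss of dinitrogen from a diazirine to a carbene.

Which atoms make up the ring of the reactant? The ring has three atoms, C4, N5 and N3. N5 and N3 are joined by a double bond, and neither nitrogen bears a substituent.

What does C4 carry? It bears a methyl group and O1, the single-bonded oxygen of an ester group, and the far side of O1 is an acetyl group. C4 holds no hydrogen.

Which bonds change? C4-N5 and C4-N3 break. N5-N3 is drawn double in the reactant and triple in dinitrogen.

What does the carbene have at C4? Two neighbours are drawn there: the methyl carbon and O1.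

The structures are the gas-phase ones throughout, and a solvent model is laid on them in single-point calculations; barriers are told in electronic energy, at B3LYP-D3(BJ)/def2-SVP; the zero of every barrier is the reactant at its lowest located minimum. For this step the calculation gives a barrier of 34.0 kcal/mol in a conductor-like polarizable continuum model of acetonitrile and of 34.4 kcal/mol in the SMD (solvation model based on density) continuum model of acetonitrile; the shift with the change of model is +0.4 kcal/mol. With 105 steps of this class counted, the median shift of the barrier is +0.6 kcal/mol; eight of ten lie between +0.1 kcal/mol and +1.0 kcal/mol; this step, itself counted, lies within that span. As for a further step of this class, to get the barrier in the SMD model of acetonitrile, add 0.6 kcal/mol to the one in the conductor-like model of acetonitrile, plus or minus 0.5 kcal/mol, the span's greatest distance from the median; such a margin leaves each model's own error aside; more than half of the median shift is margin here (0.5 kcal/mol of 0.6 kcal/mol): the direction carries to a further step, the size much less so. On the present step 34.0 kcal/mol plus 0.6 kcal/mol comes out at 34.6 kcal/mol; in the SMD model of acetonitrile the calculation finds 34.4 kcal/mol; the gap, 0.2 kcal/mol, lies inside the margin; without the 0.6 kcal/mol of the rule the gap is 0.4 kcal/mol.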